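The bonds to be made and changed can all be read from the reaction as drawn: `CC[C:1](C)=[N+:3]=[N-:4].COC[N:2]=[CH2:9]>>CC[C@:1]1(C)[N:3]=[N:4][N:2](COC)[CH2:9]1`. As drawn, from left to right, this step is a 1,3-dipolar cycloaddition of a diazo compound to an imine. Two bonds form, and both link the two molecules. C1-C9 forms between the carbon end of the diazo compound and the methylene end of the imine. N4-N2 forms between the terminal nitrogen of the diazo group and the imine nitrogen. Two bonds between these atoms are also affected. C1-N3 drops to a single bond, and C9-N2 drops to a single bond. N3-N4 is drawn as a double bond on both sides of the arrow, and the drawing marks no change in it.

Now the reacting atoms and what they carry. In the diazo compound, C1 is double-bonded to N3, and N3 is double-bonded to N4. As drawn, N3 has the positive formal charge and N4 the negative one. C1 bears a methyl group and an ethyl group and has no hydrogen. In the imine, C9 is a bare methylene end with two hydrogens, double-bonded to N2. N2 carries the methoxymethyl group, whose methylene carbon stands between N2 and the ether oxygen.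

The product is a five-membered ring that runs C1, N3, N4, N2, C9 and back to C1. It contains three nitrogen atoms in a row, and the formal charges of the diazo group are gone. C1 now carries four different groups: the methyl group, the ethyl group, N3 and C9. The product is drawn with one configuration at that carbon. C9 is a ring methylene between C1 and N2, and N2 keeps the methoxymethyl group as its substituent outside the ring. At the saddle point, C1, N3, N4, N2 and C9 form a ring of five atoms.

At B3LYP-D3(BJ)/def2-SVP in the gas phase: electronic energies, counted from the complex of the two partners; a bond's progress is the share made of its change in Wiberg bond order between the path's two ends. The step has a barrier of 14.5 kcal/mol and a reaction energy of -25.1 kcal/mol. The saddle point has C1-C9 at 2.10 Å (bond order 0.42) and N4-N2 at 2.26 Å (bond order 0.26). 33%: so far, on the mean, the two forming bonds have come at the saddle point; over 60 steps of the class, computed alike, the median is 38%, and the middle eight tenths run from 33% to 41%: this step lies at the lower edge of that span, within a point of its end. Of these steps the half with a reaction energy of -14.4 kcal/mol or under has its saddle points at a median of 34%, the other half at 40%: in this class the bonds have come less far at the saddle points of the more downhill steps; this step is of the more downhill half. Three classes, computed alike and ordered by their median reaction energies, each with that median and, behind it, the median of how far the bonds have come at its saddle points: 144 steps of the kind a reduction of a carbonyl group by a borane (hydride from boron to carbon): -41.0 kcal/mol, 31%; this step's own class, 60 steps: -14.4 kcal/mol, 38%; 134 steps of the kind a retro-hetero-Diels-Alder loss of sulfur dioxide from a sultine to a diene: +6.8 kcal/mol, 55%. Of every 100 steps of this step's class 62 have the bond in C1-C9's place further along at the saddle point, 0 the one in N4-N2's place, and in 38 the two are level or no call can be made; in this step C1-C9 is the further along. In this step's class the bonds have come within 5 points of the class's median in eight of ten or more of the steps: so much to allow for on a next step of the class; less far the more downhill that next step is.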